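Look at what hangs on each reacting atom in `CC(=O)[N-:8]/[N+:5](C)=[N:9]/C(F)(F)F.FC(F)(F)[C:4]#[CH:2]>>CC(=O)[N:8]1[N:5](C)[N:9](C(F)(F)F)[C:4](C(F)(F)F)=[CH:2]1`. N8 carries the acetyl group and the formal minus charge, which puts that charge on a nitrogen bonded directly to a carbonyl carbon. Its neighbour N5 carries the methyl group and the formal plus charge, and N5 is double-bonded to N9. N9 carries a trifluoromethyl group. That makes a chain of three nitrogens with a carbon group on each one. On the alkyne, C4 carries a second trifluoromethyl group, C2 is the terminal carbon with its hydrogen, and the two carbons share a triple bond.

To get from left to right, the two ends of the nitrogen chain have to reach the two alkyne carbons. N9 bonds to C4, and N8 bonds to C2. Those are the two new bonds, and they close a five-membered ring of N8, N5, N9, C4 and C2. N5 stands between N8 and N9 and takes no new partner. N9-N5 drops to a single bond, and C4-C2 drops to a double bond. In the product as drawn, the ring has that one double bond and no atom bears a formal charge. The two trifluoromethyl groups end up on neighbouring ring atoms, N9 and C4, and the hydrogen on C2 stands next to N8 with its acetyl group. At the saddle point the reacting atoms form a ring of five atoms. How high is the barrier to this closure?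

Energies are electronic, at B3LYP-D3(BJ)/def2-SVP; the barrier is counted from the complex of the two partners; each number in a solvent rests on single points at the gas-phase geometries and is set against the gas phase; 0.5 kcal/mol or less counts as about the same. For this ring closure the calculation finds a barrier of 16.9 kcal/mol in the gas phase. The conductor-like model lowers the barrier by 1.1 kcal/mol in acetonitrile and lowers it by 0.6 kcal/mol in toluene. N8 and N9 are the chain ends that meet the alkyne carbons. SMD lowers the barrier by 1.7 kcal/mol in acetonitrile and lowers it by 1.5 kcal/mol in toluene. C2 is the ring carbon that keeps its hydrogen. For toluene SMD leaves the barrier 0.9 kcal/mol below the conductor-like model's, the larger of the two gaps between the models. By charge is meant the IAO charge. The labelled atoms are the three chain nitrogens N8, N5 and N9 and the two alkyne carbons C4 and C2; N9-C4 and N8-C2 are the new bonds there, N9-N5 drops to a single bond and C4-C2 drops to a double bond. The labelled atoms bear 0.25 e less charge, whatever its sign, at the transition state than at the reactant end of the path. In every 100 steps computed alike whose labelled atoms bear over 0.10 e less charge, signs aside, at the transition state, acetonitrile in the conductor-like model lowers the barrier in 31, raises it in 33 and leaves it about the same in 36: this step belongs to the 31 with the lower barrier; in SMD acetonitrile lowers this step's barrier.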